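Let us start from the bonds in `C[C:5]#[N+:3][S-:7].CO/[CH:2]=[CH:4]/C=O>>CO[C@H:2]1[C:5](C)=[N:3][S:7][C@@H:4]1C=O`: C5-C2 forms and S7-C4 forms. C2-C4 drops to a single bond, and C5-N3, drawn triple on the left, is drawn double on the right. The methoxy group stands on C2, the aldehyde group on C4 and the methyl group on C5. In `C[C:5]#[N+:3][S-:7]`, N3 carries a formal positive charge and S7 a formal negative one, and in `CO[C@H]1C(C)=NS[C@@H]1C=O` we draw neither charge. The product as drawn holds a five-membered ring.

The step drawn here, read from left to right, is a 1,3-dipolar cycloaddition of a nitrile sulfide to an alkene.

Now we ask how high this step stands, and that opens several questions at once. There is one saddle point on the board, but which number do we call its barrier? How far does that number move when we change the kind of energy? How far does it move when the geometries stay and the level changes? And what is left to change after that?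

We need a common footing. Energies are given in electronic energy at ωB97M-V/def2-TZVP//B3LYP-D3(BJ)/def2-SVP in the gas phase, unless something else is named, and a barrier is counted from the separated molecules.

We begin with the bare electronic energy, where the calculation gives a barrier of 11.4 kcal/mol in electronic energy above the separated molecules at ωB97M-V/def2-TZVP//B3LYP-D3(BJ)/def2-SVP in the gas phase.

Zero-point energy is the vibrational energy that a molecule keeps even in its lowest vibrational state. With that term in the count, we write a barrier of 12.3 kcal/mol in electronic energy with zero-point energy above the separated molecules at ωB97M-V/def2-TZVP//B3LYP-D3(BJ)/def2-SVP in the gas phase.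

Enthalpy comes next, with a barrier of 11.7 kcal/mol in enthalpy above the separated molecules at ωB97M-V/def2-TZVP//B3LYP-D3(BJ)/def2-SVP in the gas phase.

Now we write down free energy, and the board shows a barrier of 24.2 kcal/mol in free energy (harmonic, 1 atm) above the separated molecules at ωB97M-V/def2-TZVP//B3LYP-D3(BJ)/def2-SVP in the gas phase.

The treatment of the low modes is our next choice, and with it we have a barrier of 24.7 kcal/mol in free energy (low modes after Grimme, 1 atm) above the separated molecules at ωB97M-V/def2-TZVP//B3LYP-D3(BJ)/def2-SVP in the gas phase.

Then we change the standard state and return to the harmonic treatment, which brings us to a barrier of 22.3 kcal/mol in free energy (harmonic, 1 M) above the separated molecules at ωB97M-V/def2-TZVP//B3LYP-D3(BJ)/def2-SVP in the gas phase.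

Keeping that standard state, we take up the low modes again and write a barrier of 22.8 kcal/mol in free energy (low modes after Grimme, 1 M) above the separated molecules at ωB97M-V/def2-TZVP//B3LYP-D3(BJ)/def2-SVP in the gas phase.

Let us leave the kinds of energy, go back to the electronic energy, and hold the structures still while the level changes. On the geometries optimised at B3LYP-D3(BJ)/def2-SVP, the saddle point's and those of the minima on both sides, the barrier in electronic energy above the separated molecules in the gas phase comes to 5.8 kcal/mol at B3LYP-D3(BJ)/def2-SVP, 4.7 kcal/mol at PBE0-D3(BJ)/def2-SVP, 8.0 kcal/mol at PBE0-D3(BJ)/def2-TZVP, 10.1 kcal/mol at ωB97X-D/def2-SVP and 11.4 kcal/mol at ωB97M-V/def2-TZVP.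

One more change goes on the board. Going from the gas phase to the SMD (solvation model based on density) continuum model of toluene at B3LYP-D3(BJ)/def2-SVP, in electronic energy, raises the barrier, counted from the separated molecules, by 4.0 kcal/mol. Beside it we write that going from the gas phase to the SMD (solvation model based on density) continuum model of acetonitrile at B3LYP-D3(BJ)/def2-SVP, in electronic energy, raises the barrier, counted from the separated molecules, by 6.1 kcal/mol.

One question remains: where does the step lead, once the ring has closed?

The step has a reaction energy in electronic energy between the minima at the two ends of the path at ωB97M-V/def2-TZVP//B3LYP-D3(BJ)/def2-SVP in the gas phase that comes to -32.1 kcal/mol.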